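`CC[C@@H:4](C)[CH2:3][N+:5](C)(C)[CH2-:2]`

Two methyl groups sit on the positive nitrogen N5, and a methyl group, an ethyl group and a hydrogen, H4, sit on the stereocentre C4: `CC[C@@H:4](C)[CH2:3][N+:5](C)(C)[CH2-:2]>>C[N:5](C)[CH3:2].CC[C:4](C)=[CH2:3]`. As drawn, from left to right, this step is an alpha',beta elimination of a free ammonium ylide over five centres, the ylide carbon taking the beta hydrogen, giving an alkene and a tertiary amine. The reactant `[CH2-:2][N+:5](C)(C)[CH2:3][C@H:4](C)CC` links these two centres through C3, a methylene, and N5 also bears C2, a methylene end with the formal negative charge. H4 moves from C4 to C2: the H4-C4 bond breaks, the H4-C2 bond forms, and the C3-N5 bond breaks as well. The amine `C[N:5](C)[CH3:2]` has an uncharged N5 with three methyl groups, C2 now being one of them. The alkene `[CH2:3]=[C:4](C)CC` has C4-C3 as its new double bond, with C3 a terminal methylene and C4 bearing the methyl and ethyl groups, its stereocentre gone. Counted from the reactant at its lowest located minimum: electronic energies, gas phase, geometries from B3LYP-D3(BJ)/def2-SVP throughout. From M06-2X/def2-TZVP to ωB97M-V/def2-TZVP this step's barrier goes from 14.1 kcal/mol to 14.6 kcal/mol: by +0.5 kcal/mol. The median move among 35 steps of its class computed alike is +0.5 kcal/mol; eight of ten moves range from -0.1 kcal/mol to +0.8 kcal/mol: this step lies inside that span. The class's median move is small, +0.5 kcal/mol, so it is the allowance that counts; for a next step computed alike expect the barrier at ωB97M-V/def2-TZVP within 0.6 kcal/mol of its barrier at M06-2X/def2-TZVP plus the class's median: in the class itself that held for eight of ten or more of the steps. For this step the sum of 14.1 kcal/mol and the median is 14.6 kcal/mol; the barrier at ωB97M-V/def2-TZVP is 14.6 kcal/mol, 0.0 kcal/mol away, within the allowance; without the median the distance is 0.5 kcal/mol. The 35 steps counted do not include this step.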